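`CC(C)(C)[N+:4](=[CH2:6])[O-:9].Cl[C:5]#[CH:7]`

Look at the ring of five atoms in which the bonds change at the saddle point: C6, N4 and O9 from one molecule, C5 and C7 from the other. You have `CC(C)(C)[N+:4](=[CH2:6])[O-:9]`, where N4 carries the tert-butyl group, a formal positive charge and a double bond to the methylene carbon C6, while O9 carries the formal negative charge. Its partner is `Cl[C:5]#[CH:7]`, a triple bond with chlorine on C5 and hydrogen on C7.

What must happen to reach `CC(C)(C)[N:4]1[CH2:6][C:5](Cl)=[CH:7][O:9]1`? C6-C5 forms and O9-C7 forms, two new bonds. C6-N4 drops to a single bond, and the triple bond between the two alkyne carbons is drawn as a double bond in the product. Where does the chlorine end up? On C5, the carbon next to the methylene group, with O9 joined to the carbon that bears hydrogen.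

Now the questions you cannot settle by looking. How high is the barrier of this step? And how far does that number depend on the level at which it is evaluated? Before any energy, the convention: what follows is electronic energy at B3LYP-D3(BJ)/def2-SVP in the gas phase wherever nothing else is named, with each barrier counted from the separated molecules. The saddle point and the minima on both sides were optimised there, and every other level is a single point on those structures.

To begin, the step has a barrier of 8.2 kcal/mol in electronic energy above the separated molecules at B3LYP-D3(BJ)/def2-SVP in the gas phase. Take the other levels by name, one after another. You then find a barrier of 13.4 kcal/mol in electronic energy above the separated molecules at B3LYP/6-31G(d)//B3LYP-D3(BJ)/def2-SVP in the gas phase. The next one yields a barrier of 9.6 kcal/mol in electronic energy above the separated molecules at M06-2X/6-31G(d)//B3LYP-D3(BJ)/def2-SVP in the gas phase. After that comes a barrier of 14.4 kcal/mol in electronic energy above the separated molecules at M06-2X/def2-TZVP//B3LYP-D3(BJ)/def2-SVP in the gas phase. The list closes with a barrier of 13.1 kcal/mol in electronic energy above the separated molecules at ωB97M-V/def2-TZVP//B3LYP-D3(BJ)/def2-SVP in the gas phase.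

And the reaction energy? Here the step shows a -53.5 kcal/mol reaction energy in electronic energy between the separate, relaxed molecules of the two sides at B3LYP-D3(BJ)/def2-SVP in the gas phase. Going on, the calculation returns a -51.4 kcal/mol reaction energy in electronic energy between the separate, relaxed molecules of the two sides at B3LYP/6-31G(d)//B3LYP-D3(BJ)/def2-SVP in the gas phase, then a -60.1 kcal/mol reaction energy in electronic energy between the separate, relaxed molecules of the two sides at M06-2X/6-31G(d)//B3LYP-D3(BJ)/def2-SVP in the gas phase. The remaining two are a -51.3 kcal/mol reaction energy in electronic energy between the separate, relaxed molecules of the two sides at M06-2X/def2-TZVP//B3LYP-D3(BJ)/def2-SVP in the gas phase and a -54.1 kcal/mol reaction energy in electronic energy between the separate, relaxed molecules of the two sides at ωB97M-V/def2-TZVP//B3LYP-D3(BJ)/def2-SVP in the gas phase.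

Which way, and by how much, does each barrier differ from the starting value? Keep the same sequence of levels. Set against B3LYP-D3(BJ)/def2-SVP, B3LYP/6-31G(d)//B3LYP-D3(BJ)/def2-SVP raises the barrier, counted from the separated molecules, by 5.2 kcal/mol, both in electronic energy in the gas phase. Set against B3LYP-D3(BJ)/def2-SVP, M06-2X/6-31G(d)//B3LYP-D3(BJ)/def2-SVP raises the barrier, counted from the separated molecules, by 1.4 kcal/mol, both in electronic energy in the gas phase. Set against B3LYP-D3(BJ)/def2-SVP, M06-2X/def2-TZVP//B3LYP-D3(BJ)/def2-SVP raises the barrier, counted from the separated molecules, by 6.2 kcal/mol, both in electronic energy in the gas phase. Set against B3LYP-D3(BJ)/def2-SVP, ωB97M-V/def2-TZVP//B3LYP-D3(BJ)/def2-SVP raises the barrier, counted from the separated molecules, by 4.9 kcal/mol, both in electronic energy in the gas phase.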